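Which bonds have to be made and broken in `CC(C)[N+:2](=[CH2:3])[C-:8](C#N)[C:4](C(C)C)=[O:7]>>CC(C)[N:2]1[CH2:3][O:7][C:4](C(C)C)=[C:8]1C#N`? Read the labels: C3-O7 forms, and it is the one new bond of the drawing. N2-C3 drops to a single bond, C4-O7 drops to a single bond, and C8-C4 rises to a double bond. The cyano group stays on C8, and the isopropyl groups stay on N2 and C4. The product carries a five-membered ring. The step drawn here, read from left to right, is a ring closure of an acyl azomethine ylide to a 4-oxazoline.

A sceptic wants two things known here: how high is the climb to the saddle point, and what exactly does that height count? Which kind of energy, from which zero, at which level, in which medium? The convention has to stand in the open: unless something else is named, barriers are counted from the reactant at its lowest located minimum and given in electronic energy, in the gas phase, at ωB97M-V/def2-TZVP//B3LYP-D3(BJ)/def2-SVP. On that convention the calculation arrives at a barrier of 7.1 kcal/mol at ωB97M-V/def2-TZVP//B3LYP-D3(BJ)/def2-SVP in the gas phase, in electronic energy, above the reactant at its lowest located minimum.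

That is bare electronic energy. What happens to the number once the molecule vibrates? With the zero-point term included, the saddle point stands at a barrier of 7.2 kcal/mol at ωB97M-V/def2-TZVP//B3LYP-D3(BJ)/def2-SVP in the gas phase, in electronic energy with zero-point energy, above the reactant at its lowest located minimum.

The enthalpy of activation is the enthalpy difference between the saddle point and the reactant, which includes the zero-point energy, the thermal energy terms and the pressure-volume term. Computed in this way, the step has a barrier of 6.6 kcal/mol at ωB97M-V/def2-TZVP//B3LYP-D3(BJ)/def2-SVP in the gas phase, in enthalpy, above the reactant at its lowest located minimum.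

And in free energy? The harmonic treatment yields a barrier of 8.2 kcal/mol at ωB97M-V/def2-TZVP//B3LYP-D3(BJ)/def2-SVP in the gas phase, in free energy (harmonic, 1 atm), above the reactant at its lowest located minimum. Which way does that go on the level of the geometry? There, at B3LYP-D3(BJ)/def2-SVP in the gas phase, free energy (harmonic, 1 atm) in place of electronic energy raises the barrier, counted from the reactant at its lowest located minimum, by 1.1 kcal/mol. The low modes are the next thing to ask about, and their treatment brings a barrier of 7.8 kcal/mol at ωB97M-V/def2-TZVP//B3LYP-D3(BJ)/def2-SVP in the gas phase, in free energy (low modes after Grimme, 1 atm), above the reactant at its lowest located minimum. Does the standard state count for anything? The harmonic figure at the other standard state is a barrier of 8.2 kcal/mol at ωB97M-V/def2-TZVP//B3LYP-D3(BJ)/def2-SVP in the gas phase, in free energy (harmonic, 1 M), above the reactant at its lowest located minimum. With the low modes treated in the second way, the figure is a barrier of 7.8 kcal/mol at ωB97M-V/def2-TZVP//B3LYP-D3(BJ)/def2-SVP in the gas phase, in free energy (low modes after Grimme, 1 M), above the reactant at its lowest located minimum.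

Now keep the structures and question the method. What do other levels say on the very same geometries? In the calculation, with the saddle point and the minima on both sides kept as optimised at B3LYP-D3(BJ)/def2-SVP, the barrier in electronic energy above the reactant at its lowest located minimum in the gas phase comes to 8.5 kcal/mol at B3LYP-D3(BJ)/def2-SVP, 9.0 kcal/mol at B3LYP/6-31G(d), 7.7 kcal/mol at PBE0-D3(BJ)/def2-TZVP, 7.5 kcal/mol at ωB97X-D/def2-SVP and 7.1 kcal/mol at ωB97M-V/def2-TZVP. How far does each one stray from the level of the geometry? For the first comparison, going from B3LYP-D3(BJ)/def2-SVP to B3LYP/6-31G(d)//B3LYP-D3(BJ)/def2-SVP, in electronic energy in the gas phase, moves the barrier, counted from the reactant at its lowest located minimum, by 0.5 kcal/mol: the two values count as about the same. For the second, going from B3LYP-D3(BJ)/def2-SVP to PBE0-D3(BJ)/def2-TZVP//B3LYP-D3(BJ)/def2-SVP, in electronic energy in the gas phase, moves the barrier, counted from the reactant at its lowest located minimum, by 0.8 kcal/mol: the two values count as about the same. For the third, going from B3LYP-D3(BJ)/def2-SVP to ωB97X-D/def2-SVP//B3LYP-D3(BJ)/def2-SVP, in electronic energy in the gas phase, moves the barrier, counted from the reactant at its lowest located minimum, by 1.0 kcal/mol: the two values count as about the same.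

One assumption remains open: what of the medium? Two solvents were tried, each with two continuum treatments. For the polar nitrile, going from the gas phase to a conductor-like polarizable continuum model of acetonitrile at B3LYP-D3(BJ)/def2-SVP, in electronic energy, moves the barrier, counted from the reactant at its lowest located minimum, by 0.6 kcal/mol: the two values count as about the same, and going from the gas phase to the SMD (solvation model based on density) continuum model of acetonitrile at B3LYP-D3(BJ)/def2-SVP, in electronic energy, moves the barrier, counted from the reactant at its lowest located minimum, by 0.1 kcal/mol: the two values count as about the same. For the aromatic hydrocarbon, going from the gas phase to a conductor-like polarizable continuum model of toluene at B3LYP-D3(BJ)/def2-SVP, in electronic energy, moves the barrier, counted from the reactant at its lowest located minimum, by 0.3 kcal/mol: the two values count as about the same, and going from the gas phase to the SMD (solvation model based on density) continuum model of toluene at B3LYP-D3(BJ)/def2-SVP, in electronic energy, moves the barrier, counted from the reactant at its lowest located minimum, by 0.2 kcal/mol: the two values count as about the same.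

Where does the step lead? The path has a -5.5 kcal/mol reaction energy at B3LYP-D3(BJ)/def2-SVP in the gas phase, in electronic energy, between the minima at the two ends of the path. The step shows a -12.2 kcal/mol reaction energy at ωB97M-V/def2-TZVP//B3LYP-D3(BJ)/def2-SVP in the gas phase, in electronic energy, between the minima at the two ends of the path.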